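The bonds that form and break belong to the following step, in which an aryl-substituted cyclopentanone meets an iron dihydride complex: `COc1ccc([C@@H]2CC[C:1](=[O:9])C2)cc1OC1CCCC1.[FeH2:5]<-1<-2(<-[P:8](C)(C)CC[NH:4]1CC[P:3]2(C)C)<-[C-]#[O+]>>COc1ccc([C@@H]2CC[C@@H:1]([O-:9])C2)cc1OC1CCCC1.[FeH+:5]<-1<-2(<-[P:8](CC[NH:4]2CC[P:3]1(C)C)(C)C)<-[C-]#[O+]`. In the drawing C1-H5a forms while Fe5-H5a breaks. What happens here is a hydride transfer from iron to a carbonyl carbon, which gives an ion pair. The ketone carbon C1 lies in the cyclopentanone ring and carries O9. A neighbouring position of that ring is separated from C1 by one methylene group and holds the aryl group, whose benzene ring bears a methoxy group and, on the adjacent ring carbon, a cyclopentyloxy group. At the start Fe5 bears carbon monoxide and an amine pincer with two dimethylphosphino arms. Ethylene bridges link N4 to P3 and to P8, and N4 carries H4. Both H5a and H5b are bonded to Fe5 in the first drawing. Energies and geometries were taken from OrbMol v2 (a neural network potential). In the second drawing, C1 holds the former H5a and O9 bears a negative charge, while Fe5 bears a positive charge and keeps H5b. The aryl-bearing ring carbon keeps its drawn configuration, and C1 appears as a new stereocentre.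

The drawing leaves three questions open. How do the ketone and the iron complex lie before the step? What becomes of the contact between H5a and the metal after the step? What part does H4 take?

At the start the two molecules make up one complex. Bond lengths at the start and the end are left out, as too few were checked. C1-H5a is 1.57 Å in the transition structure, and Fe5-H5a comes to 1.67 Å at the saddle point. O9-C1 reads 1.25 Å in the transition structure, while at the transition state O9···H4 is 1.70 Å. At the transition state N4-H4 measures 1.04 Å, and at the transition state Fe5-H5b reads 1.53 Å. Fe5-P3 is 2.21 Å at the saddle, and Fe5-P8 is 2.19 Å at the saddle point. At the end H5a still bridges to Fe5, though no bond is drawn. H4 stays on N4, and at the end it holds O9 in an ion pair, and its own move was not followed.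

OrbMol v2 approximates ωB97M-V/def2-TZVPD; a small network taught at that level on similar steps corrected the electronic energies. All three points were computed with paired spins, as a singlet. The measure is gas-phase electronic energy, from the first minimum. This step carries a 14.8 kcal/mol barrier. A single conformer and arrangement of the partners was followed, and a lower one may exist. The second minimum sits 12.3 kcal/mol above the first, which leaves a return barrier of 2.5 kcal/mol. One barrier of the step, forward or back, lies near the method's error. Electronic energies contain no zero-point energy, and a hydrogen moves in this step.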